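I start with what is drawn. One molecule is `[CH:2]#[N+:1][CH2-:3]`: three heavy atoms in a row, with N1 in the middle. N1 carries the formal positive charge. C3, a methylene end, carries the formal negative one. C2 is the other end and holds a single hydrogen. The other molecule is `COC[CH:6]=[CH2:5]`. Its double bond joins C5 and C6. C5 is a bare methylene end. C6 bears the methoxymethyl group. The ether oxygen is one carbon away from C6.

Now the product, `COC[C@@H:6]1[CH2:3][N:1]=[CH:2][CH2:5]1`. I trace the ring: C6, C3, N1, C2, C5, back to C6. Five atoms. C2-C5 forms. C3-C6 forms. C5-C6 drops to a single bond, and N1-C2 drops from a triple to a double bond. The methoxymethyl group stays on C6, which is now a stereocentre next to C3. That fixes the way round the two molecules meet. I take it as drawn and go on.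

All of it happens in one step, through one saddle point. How high is that saddle point? And how much does the answer depend on the level at which I ask? I need a convention for the energies: what follows is electronic energy at B3LYP-D3(BJ)/def2-SVP in the gas phase wherever nothing else is named, with each barrier counted from the separated molecules. The saddle point and the minima were optimised at that same level. Every other level below is a single point on those structures.

The geometry's own level comes to a barrier of 4.0 kcal/mol in electronic energy above the separated molecules at B3LYP-D3(BJ)/def2-SVP in the gas phase. For the whole step it gives a -72.3 kcal/mol reaction energy in electronic energy between the separate, relaxed molecules of the two sides at B3LYP-D3(BJ)/def2-SVP in the gas phase.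

I keep the basis set and ask for the level named without the dispersion term. That yields a barrier of 10.5 kcal/mol in electronic energy above the separated molecules at B3LYP/def2-SVP//B3LYP-D3(BJ)/def2-SVP in the gas phase. Against the starting value, in electronic energy in the gas phase, the change from B3LYP-D3(BJ)/def2-SVP to B3LYP/def2-SVP//B3LYP-D3(BJ)/def2-SVP raises the barrier, counted from the separated molecules, by 6.5 kcal/mol. The reaction side there is a -66.8 kcal/mol reaction energy in electronic energy between the separate, relaxed molecules of the two sides at B3LYP/def2-SVP//B3LYP-D3(BJ)/def2-SVP in the gas phase.

Next I take the other basis set under the starting functional. The result is a barrier of 2.4 kcal/mol in electronic energy above the separated molecules at B3LYP-D3(BJ)/6-31G(d)//B3LYP-D3(BJ)/def2-SVP in the gas phase. Here in electronic energy in the gas phase, the change from B3LYP-D3(BJ)/def2-SVP to B3LYP-D3(BJ)/6-31G(d)//B3LYP-D3(BJ)/def2-SVP lowers the barrier, counted from the separated molecules, by 1.6 kcal/mol.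

Now the next functional by name. I find a barrier of 4.6 kcal/mol in electronic energy above the separated molecules at PBE0-D3(BJ)/def2-TZVP//B3LYP-D3(BJ)/def2-SVP in the gas phase. As a shift, in electronic energy in the gas phase, the change from B3LYP-D3(BJ)/def2-SVP to PBE0-D3(BJ)/def2-TZVP//B3LYP-D3(BJ)/def2-SVP moves the barrier, counted from the separated molecules, by 0.7 kcal/mol, which counts as about the same.

Two levels remain, sharing a functional. With the basis set of the geometry I get a barrier of 6.2 kcal/mol in electronic energy above the separated molecules at ωB97X-D/def2-SVP//B3LYP-D3(BJ)/def2-SVP in the gas phase. For this one, in electronic energy in the gas phase, the change from B3LYP-D3(BJ)/def2-SVP to ωB97X-D/def2-SVP//B3LYP-D3(BJ)/def2-SVP raises the barrier, counted from the separated molecules, by 2.2 kcal/mol. The remaining level has a barrier of 6.8 kcal/mol in electronic energy above the separated molecules at ωB97X-D/6-311+G(d,p)//B3LYP-D3(BJ)/def2-SVP in the gas phase. And there, in electronic energy in the gas phase, the change from B3LYP-D3(BJ)/def2-SVP to ωB97X-D/6-311+G(d,p)//B3LYP-D3(BJ)/def2-SVP raises the barrier, counted from the separated molecules, by 2.8 kcal/mol.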